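`CC[C:5]#[N+:8][CH2-:6].O=C1OC[CH:7]=[CH:3]1`

Student: When the group on C5 is changed and everything else in this ring-forming reaction stays put, what happens to the barrier?

Tutor: Which of five groups on C5 gives the lowest barrier and which the highest, and which other quantity changes from member to member along with it? Let us take that slowly, and start from a drawing of one member, the ethyl one: `CC[C:5]#[N+:8][CH2-:6].O=C1OC[CH:7]=[CH:3]1>>CC[C:5]1=[N:8][CH2:6][C@H:3]2C(=O)OC[C@@H:7]12`.

Read the left side of the drawing to begin with. One partner contains a chain of three atoms, C5, N8 and C6, with N8 drawn with a plus sign and C6 with a minus sign. The other partner, `O=C1[CH:3]=[CH:7]CO1`, is a five-membered ring that holds an ester group and a carbon-carbon double bond between C7 and C3. C3 stands next to the carbonyl carbon, and C7 stands next to the ring methylene that carries the ring oxygen.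

Now look at the right side. Two bonds form: C5-C7 and C6-C3. The two ends of the chain have each taken hold of one carbon of the double bond, and C7-C3 drops to a single bond. The plus and minus signs are gone, and N8 stands in a carbon-nitrogen double bond. The product, `CC[C:5]1=[N:8][CH2:6][C@H:3]2C(=O)OC[C@@H:7]12`, holds two five-membered rings that share one bond. You can walk the new ring with your finger: C5, N8, C6, C3, C7, and back to C5. C7 is now bonded to C5, C3, the ring methylene and one hydrogen. C3 is bonded to C6, C7, the carbonyl carbon and one hydrogen. Every member of the series makes these same two bonds.

So what differs? The group on C5, and that is all. C5 is an atom that takes up a new bond, so the group sits directly on a reacting atom. C6 stands at the opposite end of the chain, with N8 between it and the group.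

The drawn structures fall into three sets. In the ethyl member the partner is `[CH2-:6][N+:8]#[C:5]CC`, and in the methyl member it is `[CH2-:6][N+:8]#[C:5]C`; both carry a saturated carbon group on C5. In the hydrogen member, `[CH:5]#[N+:8][CH2-:6]`, C5 bears hydrogen. In the 4-fluorophenyl member, `[CH2-:6][N+:8]#[C:5]c1ccc(F)cc1`, and the phenyl member, `[CH2-:6][N+:8]#[C:5]c1ccccc1`, a benzene ring is bonded to C5 through one of its ring carbons. The 4-fluorophenyl member also has a fluorine at the ring position opposite that carbon.

With the structures clear, the open questions can be put in turn. How high is the climb in each member? How much energy lies between the two sides of the reaction? And what does the transition state itself look like from one member to the next?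

Energies come next. Energies are given in electronic energy at ωB97M-V/def2-TZVP//B3LYP-D3(BJ)/def2-SVP in the gas phase and a barrier is counted from the separated molecules, unless something else is named.

Here is the climb for the five members, in rising order of the barrier in electronic energy above the separated molecules at ωB97M-V/def2-TZVP//B3LYP-D3(BJ)/def2-SVP in the gas phase: the ethyl member, 0.6 kcal/mol, and the phenyl member, 0.7 kcal/mol, and the methyl member, 1.0 kcal/mol, and the 4-fluorophenyl member, 1.2 kcal/mol, about the same; the hydrogen member, 2.7 kcal/mol. Those values span a range of 2.1 kcal/mol between the lowest and the highest value of the barrier in electronic energy above the separated molecules at ωB97M-V/def2-TZVP//B3LYP-D3(BJ)/def2-SVP in the gas phase in the series.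

Now move to the far side of the path, and ask about one quantity at a time. What separates the partners from the product in each member? Side by side, the members stand, in rising order of the reaction energy in electronic energy between the separate, relaxed molecules of the two sides at ωB97M-V/def2-TZVP//B3LYP-D3(BJ)/def2-SVP in the gas phase: the ethyl member, -76.2 kcal/mol, and the methyl member, -76.2 kcal/mol, and the phenyl member, -76.2 kcal/mol, and the 4-fluorophenyl member, -75.7 kcal/mol, about the same; the hydrogen member, -74.0 kcal/mol.

Next comes the saddle point. Before we read it, a word on terms: by bond order is meant the Wiberg bond order in the IAO basis, by charge the IAO charge, at B3LYP-D3(BJ)/def2-SVP. Where on the path does that point stand? In this series, the transition state is early in all five members.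

What do the two new bonds look like inside a single member? Take the ethyl member. C6-C3 at the transition state of the ethyl member, 2.62 Å, is longer than C5-C7, 2.34 Å. Turn then to the hydrogen member. C5-C7 at the transition state of the hydrogen member, 2.31 Å, is shorter than C6-C3, 2.55 Å.

How does one of these distances run across the whole series? Taking the bond that closes at C6, the members stand, in rising order of the length of C6-C3 at the transition state: the hydrogen member, 2.55 Å; the 4-fluorophenyl member, 2.60 Å, and the phenyl member, 2.61 Å, and the ethyl member, 2.62 Å, and the methyl member, 2.62 Å, about the same. And the bond that closes at C5? The remaining three members show C5-C7 at 2.34 Å at the transition state of the methyl member, C5-C7 at 2.33 Å at the transition state of the 4-fluorophenyl member and C5-C7 at 2.33 Å at the transition state of the phenyl member.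

One more quantity is worth a look, and it belongs to the atom that carries the group. What charge does C5 bear in each member? The computed values run, in rising order of the charge on C5 at the transition state: the hydrogen member, -0.11 e; the 4-fluorophenyl member, 0.03 e, and the phenyl member, 0.03 e, and the ethyl member, 0.05 e, and the methyl member, 0.05 e, about the same.

The same question can be put to the opposite end of the chain, where C6 stands with N8 between it and the group. The calculation has C6 with a charge of -0.23 e at the transition state of the ethyl member, C6 with a charge of -0.23 e at the transition state of the methyl member and C6 with a charge of -0.20 e at the transition state of the hydrogen member. The two members with a benzene ring show C6 with a charge of -0.22 e at the transition state of the 4-fluorophenyl member and C6 with a charge of -0.22 e at the transition state of the phenyl member.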